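Here is the reaction I am stuck on, `C/[C:7](O)=[C:4](C)\[C:8](N)=[CH:1]/N>>C[C:7]1(O)[CH:1](N)[C:8](N)=[C:4]1C`: how high is its barrier, and what does its transition state look like?

Seeing only these structures, the forecaster thought of a thermal electrocyclic closure of a diene to a cyclobutene. You can follow that on the drawing. The chain of four carbons runs C7, C4, C8, C1. C7 bears a hydroxy group and a methyl group, C4 a methyl group, C8 an amino group, and C1 an amino group and a hydrogen. In the product, C7-C1 forms and closes a ring of four atoms. C7-C4 drops to a single bond, C8-C4 rises to a double bond, and C8-C1 drops to a single bond.

Now let us walk along the forecaster's road to a barrier, one thought at a time. The forecaster thought the trade of an open conjugated diene for a four-membered ring unfavourable. The forecaster reasoned that the hydroxy group on C7 and the amino group on C1 are both donors at the ends that bond. It expected two donors on one pair of centres to do little for the barrier. Their lone pairs might even raise it slightly by repulsion. The amino group on C8 was thought to stabilise the product somewhat. The forecaster judged the barrier to lie in the usual range for this closure, toward its upper edge.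

The transition state came next in this reasoning. The forecaster pictured a transition state with the ring partly formed and the double bond partly shifted. It reasoned that C7-C1 should stand about midway between nonbonded contact and a full single bond. A transition state of that kind should be central.

Now we can go to the calculation, item by item, and I will take the energies before the geometry. Every energy from here on keeps one convention. The level is M06-2X/def2-TZVP//B3LYP-D3(BJ)/def2-SVP in the gas phase and the energies are given in electronic energy, unless something else is named; a barrier is counted from the minimum at the reactant end of the path. The path runs in one stage in the calculation. For the climb itself, on the geometries optimised at B3LYP-D3(BJ)/def2-SVP, the saddle point's and those of the minima on both sides, the barrier in electronic energy above the minimum at the reactant end of the path in the gas phase comes to 37.9 kcal/mol at B3LYP-D3(BJ)/def2-SVP, 40.5 kcal/mol at ωB97M-V/def2-TZVP and 42.1 kcal/mol at M06-2X/def2-TZVP. The blind forecast of 38.0 kcal/mol for the barrier in electronic energy above the minimum at the reactant end of the path at M06-2X/def2-TZVP//B3LYP-D3(BJ)/def2-SVP in the gas phase lies 4.1 kcal/mol under the calculated value. Next comes a 2.8 kcal/mol reaction energy in electronic energy between the minima at the two ends of the path at M06-2X/def2-TZVP//B3LYP-D3(BJ)/def2-SVP in the gas phase.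

Now keep your eye on the new bond. In the finished ring, the calculation places C7-C1 at 1.60 Å at the product end of the path. The optimised saddle point has C7-C1 at 2.28 Å at the transition state. The forecast of 2.15 Å for C7-C1 is 0.13 Å shorter than the calculated value and counts as a hit.

To see how far the reorganisation has come, we need two further kinds of quantity. The charges are IAO charges and the bond orders are of Wiberg's kind, in the IAO basis, at B3LYP-D3(BJ)/def2-SVP. Take the charges at the two atoms that bond. The open chain has a charge of 0.20 e on C7 at the reactant end of the path, and the saddle point has a charge of 0.22 e on C7 at the transition state. For the other end, the open chain has a charge of -0.06 e on C1 at the reactant end of the path, and the saddle point has a charge of -0.10 e on C1 at the transition state.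

Then come the four bonds of the ring. The saddle point has C7-C1 with a bond order of 0.41, along with C7-C4 with a bond order of 1.28. The remaining pair stands as C8-C4 with a bond order of 1.40 and C8-C1 with a bond order of 1.26. C7-C1 stands at 43% of its change in bond order. On the look of the saddle point, the blind forecast that the transition state would be central holds: the saddle point is central.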